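`C[C:4](C[N:3](N)[C:9](N)=O)=[O:1]`

Let us start with the bonds that have to be made and broken. N3-C4 forms and C9-O1 forms, while N3-C9 breaks. C4-O1, drawn double in the starting ketone, drops to a single bond. We write the whole step on the board as `C[C:4](C[N:3](N)[C:9](N)=O)=[O:1]>>C[C@:4]1([O:1][C:9](N)=O)C[N:3]1N`.

Now we read the reactant, `C[C:4](C[N:3](N)[C:9](N)=O)=[O:1]`. N3 carries an amino group, the carbamoyl carbon C9 and a methylene group, and that methylene group is joined to the ketone carbon C4. C4 also bears a methyl group and the oxygen O1. In the product, `C[C@:4]1([O:1][C:9](N)=O)C[N:3]1N`, N3, C4 and the methylene carbon make a three-membered ring, and the carbamoyl group now hangs on O1. The carbamoyl group has moved from nitrogen to oxygen while the nitrogen has gone to the old ketone carbon.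

At the saddle point the reacting atoms N3, C4, O1 and C9 form a ring of four atoms. All geometries we use, the saddle point and the minima on both sides, were optimised at B3LYP-D3(BJ)/def2-SVP; each of the two further levels on our board is a single point on those geometries.

What do we want to know? How high is the climb to this saddle point? And how many kilocalories does that height move when we keep the geometries and change the level?

Before any energy goes on the board we fix our convention: barriers are counted from the minimum at the reactant end of the path; unless something else is named they are given in electronic energy, in the gas phase, at B3LYP-D3(BJ)/def2-SVP.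

We take the shifts one level at a time. The calculation finds that going from B3LYP-D3(BJ)/def2-SVP to M06-2X/def2-TZVP//B3LYP-D3(BJ)/def2-SVP, in electronic energy in the gas phase, lowers the barrier, counted from the minimum at the reactant end of the path, by 4.2 kcal/mol. Likewise, going from B3LYP-D3(BJ)/def2-SVP to ωB97M-V/def2-TZVP//B3LYP-D3(BJ)/def2-SVP, in electronic energy in the gas phase, lowers the barrier, counted from the minimum at the reactant end of the path, by 3.9 kcal/mol.

Now the heights themselves, in the same order of levels. The calculation gives that on the geometries optimised at B3LYP-D3(BJ)/def2-SVP, the saddle point's and those of the minima on both sides, the barrier in electronic energy above the minimum at the reactant end of the path in the gas phase comes to 64.8 kcal/mol at B3LYP-D3(BJ)/def2-SVP, 60.6 kcal/mol at M06-2X/def2-TZVP and 61.0 kcal/mol at ωB97M-V/def2-TZVP.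

The other open question is where the product end lies relative to the reactant end. For the geometry's own level the calculation gives a reaction energy of 27.7 kcal/mol in electronic energy between the minima at the two ends of the path at B3LYP-D3(BJ)/def2-SVP in the gas phase. Next comes a reaction energy of 20.2 kcal/mol in electronic energy between the minima at the two ends of the path at M06-2X/def2-TZVP//B3LYP-D3(BJ)/def2-SVP in the gas phase. Then we write down a reaction energy of 22.7 kcal/mol in electronic energy between the minima at the two ends of the path at ωB97M-V/def2-TZVP//B3LYP-D3(BJ)/def2-SVP in the gas phase.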